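The two molecules and the ring they give are `CC(=O)[N-:5][N+:9](C)=[CH2:1].C[C:7]#[C:3]CC#N>>CC(=O)[N:5]1[N:9](C)[CH2:1][C:3](CC#N)=[C:7]1C`. The step drawn here, read from left to right, is a 1,3-dipolar cycloaddition of an azomethine imine to an alkyne.

In `[CH2:1]=[N+:9](C)[N-:5]C(C)=O` an acetyl group sits on N5, which carries the formal negative charge. Its neighbour N9 carries the formal positive charge, holds a methyl group and is double-bonded to C1, a methylene end with two hydrogens. In `C[C:7]#[C:3]CC#N` the triple bond runs between C7 and C3. C7 carries a methyl group, and C3 carries a cyanomethyl group, a methylene joined to the cyano group. Two bonds form. The new bond N5-C7 joins the nitrogen bearing the acetyl group to the carbon bearing the methyl group. The new bond C1-C3 joins the methylene end to the carbon bearing the cyanomethyl group. C1-N9 drops to a single bond. C3-C7, drawn triple in the alkyne, is drawn double in the product. That product, `CC(=O)[N:5]1[C:7](C)=[C:3](CC#N)[CH2:1][N:9]1C`, is a five-membered ring of N5, N9, C1, C3 and C7 with no formal charges.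

No structure was relaxed in a solvent model: each such model acts on the gas-phase geometries as they are; the barriers told here are electronic energies, all at B3LYP-D3(BJ)/def2-SVP; each barrier stands above the separated molecules. For this step a barrier of 8.1 kcal/mol in the gas phase stands beside one of 9.8 kcal/mol in a conductor-like polarizable continuum model of toluene, a shift of +1.7 kcal/mol with the change of medium. Taking the 187 counted steps of the class together, the same change of medium shifts the barrier by +1.7 kcal/mol in the median, and by +1.0 kcal/mol to +3.0 kcal/mol in eight of ten; this step belongs to those counted and lies within that span. Should a further step of the class come up, the barrier in the gas phase plus 1.7 kcal/mol serves as the estimate of the one in the conductor-like model of toluene; the margin on that is 1.3 kcal/mol, the farthest that the span runs from its median; the margin tells how well the one medium's barrier can stand in for the other's, nothing on the continuum model's accuracy; more than half of the median shift is margin here (1.3 kcal/mol of 1.7 kcal/mol): the direction carries to a further step, the size much less so. For the step at hand, 8.1 kcal/mol plus 1.7 kcal/mol gives 9.8 kcal/mol, the very value computed in the conductor-like model of toluene, to the tenth; had nothing been added, 1.7 kcal/mol would lie between the two.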